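`[CH:6]#[N+:2][S-:4].c1coc([C:1]2=[CH:3]CCC2)n1>>c1coc([C@:1]23CCC[C@H:3]2[CH:6]=[N:2][S:4]3)n1`

`[CH:6]#[N+:2][S-:4].CC(C)[C:1]1=[CH:3]CCC1>>CC(C)[C@@:1]12CCC[C@@H:3]1[CH:6]=[N:2][S:4]2`

One class holds both reactions shown: taken from left to right as drawn, either one is a 1,3-dipolar cycloaddition of a nitrile sulfide to an alkene.

Both reactions share one left-hand partner, the nitrile sulfide, a chain of three atoms: C6, which carries a hydrogen, N2, with a formal positive charge, and S4, with a formal negative charge. Beside it stands a cyclopentene whose ring double bond joins C1 and C3; C3 carries a hydrogen and C1 carries a substituent. The right-hand side of each reaction holds a single molecule with two five-membered rings sharing the C3-C1 bond: the carbocycle of the alkene and a new ring of C1, C3, C6, N2 and S4. The new bonds, the same in both reactions, are C6-C3 and S4-C1. C3-C1 drops to a single bond. C6-N2, triple on the left, is a double bond on the right, and the formal charges on N2 and S4 are gone. The one group that is changed is the substituent on C1. In the oxazol-2-yl member it is a five-membered ring with one oxygen and one nitrogen, bound through the carbon between them; in the isopropyl member it is a branched three-carbon group bound through its central carbon. On both sides the group stands directly on C1, an atom whose bonds change.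

Either member's reaction energy is a difference between the separate, relaxed molecules of the two sides: right-hand side less left-hand side; the structures of reactants and products were optimised once, at B3LYP-D3(BJ)/def2-SVP, and both levels use them; a difference of 1.0 kcal/mol or less is too close to call; above that, the lower reaction energy is the more negative or less positive one; what is compared throughout is the electronic reaction energy in the gas phase.

The reaction energies at B3LYP-D3(BJ)/def2-SVP are -43.7 kcal/mol (the oxazol-2-yl member) and -47.6 kcal/mol (the isopropyl member): the isopropyl member is lower in reaction energy by 3.9 kcal/mol.

Taken at ωB97M-V/def2-TZVP, the reaction energy is -51.4 kcal/mol in the oxazol-2-yl member's case and -53.9 kcal/mol in the isopropyl member's; the difference comes to 2.5 kcal/mol, and the lower value belongs to the isopropyl member.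

Subtracting the oxazol-2-yl member's reaction energy from the isopropyl member's gives the energy of a formal exchange: the isopropyl member's reaction forwards, the oxazol-2-yl member's backwards.

From B3LYP-D3(BJ)/def2-SVP to ωB97M-V/def2-TZVP, -7.7 kcal/mol is the shift of the oxazol-2-yl member's reaction energy and -6.3 kcal/mol that of the isopropyl member's; the difference reads -3.9 kcal/mol at B3LYP-D3(BJ)/def2-SVP and -2.5 kcal/mol at ωB97M-V/def2-TZVP and so changes by 1.4 kcal/mol.

The count for this class covers 1,131 pairs built from 621 reactions: signs aside, the median is 7.4 kcal/mol for a reaction energy's shift and 0.5 kcal/mol for a difference's change, and 1.1 kcal/mol bounds the change in eight pairs out of ten; of 879 pairs with a lower member at B3LYP-D3(BJ)/def2-SVP, that member is still the lower at ωB97M-V/def2-TZVP in 798, the other one in none, and the call is too close in 81; this pair was itself counted.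

Given a further pair from this class, the difference at B3LYP-D3(BJ)/def2-SVP is kept as the estimate at ωB97M-V/def2-TZVP, with 1.1 kcal/mol either way covering eight cases out of ten; the ranking is kept in 798 of 879 ranked pairs; for a single reaction energy the median shift is 7.4 kcal/mol, two times the difference's 0.5 kcal/mol or more; whether either level is right in itself, these counts do not say.

This pair: a change of 1.4 kcal/mol in the difference, outside the 1.1 kcal/mol that covers eight pairs in ten; at B3LYP-D3(BJ)/def2-SVP as at ωB97M-V/def2-TZVP, the lower reaction energy belongs to the isopropyl member.

How often such an estimate holds was counted on some computed cases of the class; for further cases it may hold less often.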